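`COc1cccc(/[C:3](=[CH:5]/[CH:7]=[N:6]/C)[CH3:2])c1>>COc1cccc([C:3](/[CH:5]=[CH:7]\[NH:6]C)=[CH2:2])c1`

`C/[N:6]=[CH:7]/[CH:5]=[C:3](/[N+](=O)[O-])[CH3:2]>>C[NH:6]/[CH:7]=[CH:5]\[C:3]([N+](=O)[O-])=[CH2:2]`

Read from left to right, both reactions drawn here are of one class: each is a [1,5] sigmatropic shift of hydrogen from a methyl group, cis to the imine carbon and facing the lone pair of nitrogen, to the nitrogen of a 1-azadiene, giving a dienamine.

The reacting chain is the same in the 3-methoxyphenyl member and in the nitro member: the methyl carbon C2 is bonded to C3, C3 is double-bonded to C5, C5 is bonded to C7, and C7 is double-bonded to N6, which carries a methyl group of its own. H2 is one of the hydrogens on C2. In each member H2-C2 breaks and H2-N6 forms. Along the chain, C2-C3 rises to a double bond, C3-C5 drops to a single bond, C5-C7 rises to a double bond, and C7-N6 drops to a single bond. The one group that differs stands on C3. In the 3-methoxyphenyl member, C3 carries a benzene ring with a methoxy group at the ring's third position; in the nitro member, C3 carries a nitro group, bonded through its nitrogen. C3 is the neighbour of C2, the atom that loses H2. In each product, C2 is a terminal methylene carbon double-bonded to C3, C5 and C7 are joined by a double bond, and N6 bears the former H2, its methyl group and C7.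

Every barrier below is an electronic energy in the gas phase; both members' barriers are counted from the reactant at its lowest located minimum; the geometries come from B3LYP-D3(BJ)/def2-SVP for both levels; gaps of 1.0 kcal/mol or less are left uncalled.

The barriers at M06-2X/def2-TZVP are 29.6 kcal/mol for the 3-methoxyphenyl member and 30.5 kcal/mol for the nitro member; with 0.9 kcal/mol between the two, the barriers are too close to call.

The 3-methoxyphenyl member's barrier stands at 29.9 kcal/mol and the nitro member's at 31.0 kcal/mol at ωB97M-V/def2-TZVP: the 3-methoxyphenyl member has the lower barrier, by 1.1 kcal/mol.

The barriers move by +0.3 kcal/mol for the 3-methoxyphenyl member and by +0.5 kcal/mol for the nitro member between M06-2X/def2-TZVP and ωB97M-V/def2-TZVP; with its sign, as the nitro member's barrier less the 3-methoxyphenyl member's, the gap reads +0.9 kcal/mol and then +1.1 kcal/mol: a move of 0.2 kcal/mol.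

Across 163 counted pairs of 135 reactions in this class, barriers move by 0.5 kcal/mol in the median, gaps by 0.2 kcal/mol, each taken without its sign; in eight of ten pairs the gap moves by 0.5 kcal/mol at most; where the gap is called at M06-2X/def2-TZVP, in 95 pairs, the order holds at ωB97M-V/def2-TZVP in 90, turns in none and is too close to call in 5; this pair is among those counted.

Should a further pair of this class come up, the gap at ωB97M-V/def2-TZVP is usually found within 0.5 kcal/mol of the gap at M06-2X/def2-TZVP; against a gap's 0.2 kcal/mol, a barrier's own median move is 0.5 kcal/mol: twice as much or more; what is counted is what the change of level does to a pair's gap, not the error of either level.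

For this pair the gap's move is 0.2 kcal/mol: within the 0.5 kcal/mol that covers eight cases of ten; at M06-2X/def2-TZVP the two are too close to call; at ωB97M-V/def2-TZVP the 3-methoxyphenyl member has the lower barrier.

How often such an estimate holds was counted on some computed cases of the class; for further cases it may hold less often.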